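Notes to self on the triazole fragmentation. What the forecaster could see: the drawn structures, the list of bonds that change, the method and the medium. What it could not see: any energy, any distance, any bond order from the calculation.

The structures first. The reactant is `N#C[c:8]1[cH:2][nH:5][n:6][n:4]1`, a ring of five atoms with a cyano group on C8 and a hydrogen on N5. With labels the whole step reads `N#C[c:8]1[n:4][n:6][nH:5][cH:2]1>>N#C[C:8]#[CH:2].[N-:4]=[N+:6]=[NH:5]`. C8-N4 breaks and C2-N5 breaks. That leaves two fragments, the alkyne `C#CC#N` with its cyano group and the chain of three nitrogens `[N-]=[N+]=N`. The reacting atoms at the transition state form a ring of five atoms.

Now the forecast. The forecaster reasoned that a stable ring splitting into two separate unsaturated molecules should cost energy. It reasoned that a step costing so much should have a transition state resembling the products, so it expected a late one. On the two bonds, the forecaster expected unequal stretching. The forecaster argued that N4 would end as the negative terminus of the nitrogen chain, and that the cyano group on C8 could spread out negative charge building there. From this it expected C8-N4 to be the longer of the two. The forecaster thought that the lone pair of N5 would be tied up and that C2 would have no helping substituent, so it expected C2-N5 to stay shorter. For the barrier, the forecaster assumed that the cyano group would stabilise the product alkyne a little, and it guessed a value on that basis.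

Then the calculation, geometry before energy. In the ring the calculation gives a C8-N4 distance of 1.37 Å at the reactant end of the path and a C2-N5 distance of 1.35 Å. At the saddle point it gives C8-N4 at 2.36 Å and C2-N5 at 2.02 Å at the transition state. The saddle point has a single imaginary frequency of 483i cm-1. Within that mode, C2-N5 makes up 64% of the stretching of the two breaking bonds in the imaginary mode.

For the electronic side I need the definitions: the charges are IAO charges and the bond orders are of Wiberg's kind, in the IAO basis. By the calculation, the bond order of C2-N5 at the transition state, 0.37, is larger than that of C8-N4, 0.23. Two of the bonds that stay in the fragments come out as C8-C2 with a bond order of 2.40 at the transition state and N6-N4 with a bond order of 2.23. As a measure of position, on average the two breaking bonds stand at 77% of their change in bond order. The calculation also finds that along the path the bonds change in one stage. On charge, the calculation puts -0.10 e on N5 at the reactant end of the path and -0.32 e on N5 at the transition state. For the carbon with the cyano group it puts 0.00 e on C8 at the reactant end of the path and -0.11 e on C8 at the transition state.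

Energies next, with the convention stated once: barriers are counted from the minimum at the reactant end of the path; unless something else is named they are given in electronic energy, in the gas phase, at B3LYP-D3(BJ)/def2-SVP. The calculation gives a barrier of 83.9 kcal/mol in electronic energy above the minimum at the reactant end of the path at B3LYP-D3(BJ)/def2-SVP in the gas phase. For the whole step it gives a reaction energy of 64.4 kcal/mol in electronic energy between the minima at the two ends of the path at B3LYP-D3(BJ)/def2-SVP in the gas phase.

Verdicts, item by item. On where the saddle point lies: the blind forecast that the transition state would be late holds: the saddle point is late. On the bond at the cyano-bearing carbon: the blind forecast of 2.25 Å for C8-N4 at the transition state came out 0.11 Å too short, which counts as a hit. On the bond at the nitrogen that carries hydrogen: the forecast of 2.05 Å for C2-N5 came out 0.03 Å too long, which counts as a hit. On the height of the climb: the blind forecast of 52.0 kcal/mol for the barrier in electronic energy above the minimum at the reactant end of the path at B3LYP-D3(BJ)/def2-SVP in the gas phase came out 31.9 kcal/mol too low.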